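Which bonds have to be made and broken in `C[C:8]#[N+:4][S-:3].C[C:5](C)=[CH:7]c1ncco1>>C[C:8]1=[N:4][S:3][C@H:7](c2ncco2)[C:5]1(C)C`, and what sits at each reacting atom? As drawn, from left to right, this step is a 1,3-dipolar cycloaddition of a nitrile sulfide to an alkene.

C8-C5 and S3-C7 have to be made, and no bond has to break outright. C5-C7 drops to a single bond, while C8-N4, drawn triple on the left, is drawn double on the right. In the nitrile sulfide, the reacting chain runs from C8 through N4 to S3, with a methyl group on C8, a formal positive charge on N4 and a formal negative charge on S3. The alkene carries two methyl groups on C5. Its other carbon, C7, bears one hydrogen and an oxazole ring, attached through the ring carbon that lies between the ring's oxygen and nitrogen. The product has no formal charges and contains a new five-membered ring of one sulfur, one nitrogen and three carbons. In that product, S3 is bonded to N4 and C7, C7 is drawn with a defined configuration, and C5 has four carbon neighbours: C8, C7 and the two methyl groups.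

By reaction energy is meant the difference between the separate, relaxed molecules of the two sides; the comparison is of electronic energies in the gas phase; the geometries come from B3LYP-D3(BJ)/def2-SVP and stay the same at both levels. From M06-2X/def2-TZVP to ωB97M-V/def2-TZVP this step's reaction energy goes from -37.8 kcal/mol to -44.6 kcal/mol; the shift is -6.8 kcal/mol. Within the class, over 792 counted steps, the same change of level shifts the reaction energy by -6.0 kcal/mol in the median, by -6.6 kcal/mol to -5.3 kcal/mol in eight of ten; this step, one of those counted, lies under that span. As to a further step of the class, take 6.0 kcal/mol off its reaction energy at M06-2X/def2-TZVP to estimate the one at ωB97M-V/def2-TZVP; the margin is 0.7 kcal/mol (how far the span above reaches from its median); it is the shift's spread that the margin measures: how near either level comes to the true value is another matter. Applied to this step, the rule turns -37.8 kcal/mol into -43.8 kcal/mol (less 6.0 kcal/mol); the value computed at ωB97M-V/def2-TZVP is -44.6 kcal/mol, 0.8 kcal/mol away, outside the margin.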